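`C=C/[CH:3]=[CH:1]\[CH:8]=[CH:5]/[CH2:7]F>>C=C[CH2:3]/[CH:1]=[CH:8]\[CH:5]=[CH:7]\F`

`C=C/[CH:3]=[CH:1]\[CH:8]=[CH:5]/[CH2:7]C1CCC1>>C=C[CH2:3]/[CH:1]=[CH:8]\[CH:5]=[CH:7]\C1CCC1`

Read from left to right, both reactions drawn here are of one class: each is a [1,5]-sigmatropic hydrogen shift.

One group separates the two structures: the fluoro member has a fluorine atom on C7, and the cyclobutyl member has a cyclobutyl group on that same carbon, joined through one ring carbon. Each reactant is an open chain of seven carbons with three carbon-carbon double bonds. Its reacting stretch runs C3, C1, C8, C5, C7: C3 and C1 share a double bond, as do C8 and C5, and C7 is the saturated end of the chain, bearing two hydrogens, H7 among them, beside the varied group. C3 carries an unlabelled vinyl group. In both members H7-C3 forms and H7-C7 breaks. C7-C5 rises to a double bond, and C8-C1 rises to a double bond. C5-C8 drops to a single bond, and C1-C3 drops to a single bond. The varied group stands directly on C7, an atom at which a bond breaks. Each product is again an open chain: C3 is now a saturated carbon with two hydrogens between the vinyl group and C1, and C7 is a doubly bonded chain end, carrying one hydrogen and the varied group.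

A barrier means, for both members, the height above the reactant at its lowest located minimum; electronic energy and the level B3LYP-D3(BJ)/def2-SVP apply to every barrier here; the geometries come from the gas phase for both media; at 1.0 kcal/mol or less a gap counts as too close to call. The fluoro member comes to a barrier of 37.2 kcal/mol in the gas phase, the cyclobutyl member to one of 39.7 kcal/mol; the gap is 2.5 kcal/mol, and the lower barrier is the fluoro member's. The fluoro member's barrier stands at 37.8 kcal/mol and the cyclobutyl member's at 40.2 kcal/mol in a conductor-like polarizable continuum model of toluene, a gap of 2.4 kcal/mol with the fluoro member as the lower. The barriers move by +0.6 kcal/mol for the fluoro member and by +0.5 kcal/mol for the cyclobutyl member between the gas phase and the conductor-like model of toluene; taken as the cyclobutyl member's barrier less the fluoro member's, the gap is +2.5 kcal/mol in the gas phase and +2.4 kcal/mol in the conductor-like model of toluene, a move of 0.1 kcal/mol. Taking the counted pairs of the class together, 243 pairs of 139 reactions, the median size of a barrier's move is 0.3 kcal/mol, that of a gap's move 0.1 kcal/mol; 0.2 kcal/mol or less is the move of eight gaps in ten; of the 113 pairs with a called gap in the gas phase the order is the same in the conductor-like model of toluene for 109, the other way round for none and too close to call for 4; this pair is one of those counted. Should a further pair of this class come up, the gap in the conductor-like model of toluene is usually found within 0.2 kcal/mol of the gap in the gas phase; the barriers themselves move at least twice as far: 0.3 kcal/mol in the median against 0.1 kcal/mol; what is counted is what the change of medium does to a pair's gap, not the error of the continuum model. Here the gap moves by 0.1 kcal/mol, which is within the allowance of 0.2 kcal/mol; the pair's order holds: the fluoro member has the lower barrier in the gas phase and in the conductor-like model of toluene.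

How often such an estimate holds was counted on some computed cases of the class; for further cases it may hold less often.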